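Let's take the bonds you have to make and break in `[CH:9]#[CH:4].C[B:6](Br)[Br:7]>>C[B:6](Br)/[CH:9]=[CH:4]\[Br:7]`. As drawn, from left to right, this step is a haloboration of an alkyne, boron and the halogen adding to one side over four centres. You make C9-B6 and C4-Br7, and you break B6-Br7. What are the two molecules? One is ethyne: C9 and C4 are joined by a triple bond, and each carbon carries one hydrogen. The other is methylboron dibromide: B6 carries a methyl group, Br7 and a second bromine, three substituents in all. Where do the atoms end up? Br7 passes from B6 to C4. C9 now carries the boron, and C4 carries the bromine, each beside its one hydrogen. And the link between the carbons? C9-C4 is a double bond in the product, and you see B6 and Br7 drawn cis across it. The barriers told here are electronic energies, all at B3LYP-D3(BJ)/def2-SVP; each barrier stands above the separated molecules; the structures are the gas-phase ones throughout, and a solvent model is laid on them in single-point calculations. In the gas phase this step's barrier is 12.1 kcal/mol; in a conductor-like polarizable continuum model of toluene it is 10.7 kcal/mol; the shift with the change of medium is -1.4 kcal/mol. With 87 steps of this class counted, the same change of medium shifts the barrier by -1.9 kcal/mol in the median, and by -3.0 kcal/mol to -0.9 kcal/mol in eight of ten; this step is one of the counted; it lies within that span. With a further step of the class in view, take 1.9 kcal/mol off its barrier in the gas phase to estimate the one in the conductor-like model of toluene; the margin that goes with the estimate is 1.1 kcal/mol, the span's greatest distance from the median; the margin speaks of the shift alone and leaves open whether the continuum model is right; the margin of this class is larger than half of its median shift (1.1 kcal/mol against 1.9 kcal/mol): in eight of ten counted steps the barrier shifts the same way, by -3.0 kcal/mol at one end and -0.9 kcal/mol at the other, so the class gives the direction and not the size. This step's barrier by the rule is 12.1 kcal/mol less 1.9 kcal/mol, which is 10.2 kcal/mol; computed in the conductor-like model of toluene, the barrier is 10.7 kcal/mol; the gap, 0.5 kcal/mol, lies inside the margin; had nothing been taken off, 1.4 kcal/mol would lie between the two.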